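`COC(=O)[c:8]1[cH:9][cH:3]o[cH:6]1.FC[CH:7]=[O:4]`

The question is how far, on one set of structures, the barrier of this step differs from level to level.

The ring of reacting atoms at the saddle point holds six atoms, C3, C9, C8, C6, O4 and C7, in the step `COC(=O)[c:8]1[cH:9][cH:3]o[cH:6]1.FC[CH:7]=[O:4]>>COC(=O)[C:8]1=[CH:9][C@@H:3]2O[C@H:6]1[O:4][C@@H:7]2CF`. As drawn, from left to right, this step is a hetero-Diels-Alder reaction of a diene with a heterodienophile. The transition state has the endo shape.

Now read the drawn structures from the left. The five-membered ring carries the ester group on C8, and its ring oxygen stands between C3 and C6. C9 joins C3 to C8. The partner is a two-carbon molecule: C7 is the carbonyl carbon, O4 is its oxygen, and the fluoromethyl group stands on C7. Two bonds form: C3-C7 and C6-O4. C7-O4 drops to a single bond. C3-C9 and C8-C6 drop to single bonds as well, and C9-C8 rises to a double bond. In the product the ring oxygen is still bonded to C3 and C6, and the ester group is still on C8.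

The structures alone leave the energies open. How high is the barrier? What does each of the other levels do to it, and how large is the reaction energy at each level?

The saddle point and the minima on both sides were optimised at B3LYP-D3(BJ)/def2-SVP, and each of the other levels is a single point on those structures. Here the level is B3LYP-D3(BJ)/def2-SVP in the gas phase, energies are told in electronic energy and a barrier is measured from the separated molecules, save where something else is named.

The shifts come first, in the order of the level names. In electronic energy in the gas phase, the change from B3LYP-D3(BJ)/def2-SVP to B3LYP/6-31G(d)//B3LYP-D3(BJ)/def2-SVP raises the barrier, counted from the separated molecules, by 5.1 kcal/mol. For the next single point, in electronic energy in the gas phase, the change from B3LYP-D3(BJ)/def2-SVP to M06-2X/6-311+G(d,p)//B3LYP-D3(BJ)/def2-SVP raises the barrier, counted from the separated molecules, by 1.5 kcal/mol. For the one after it, in electronic energy in the gas phase, the change from B3LYP-D3(BJ)/def2-SVP to ωB97M-V/def2-TZVP//B3LYP-D3(BJ)/def2-SVP raises the barrier, counted from the separated molecules, by 1.8 kcal/mol. For the remaining one, in electronic energy in the gas phase, the change from B3LYP-D3(BJ)/def2-SVP to ωB97X-D/def2-TZVP//B3LYP-D3(BJ)/def2-SVP raises the barrier, counted from the separated molecules, by 4.8 kcal/mol.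

As for the barriers themselves, one set of structures, the saddle point and the minima on both sides as optimised at B3LYP-D3(BJ)/def2-SVP, gives a barrier in electronic energy above the separated molecules in the gas phase of 19.6 kcal/mol at B3LYP-D3(BJ)/def2-SVP, 24.7 kcal/mol at B3LYP/6-31G(d), 21.1 kcal/mol at M06-2X/6-311+G(d,p), 21.4 kcal/mol at ωB97M-V/def2-TZVP and 24.4 kcal/mol at ωB97X-D/def2-TZVP.

The reaction energies remain, taken in the same order. The geometry's own level yields a reaction energy of 3.6 kcal/mol at B3LYP-D3(BJ)/def2-SVP in the gas phase, in electronic energy, between the separate, relaxed molecules of the two sides. The first single point yields a reaction energy of 7.7 kcal/mol at B3LYP/6-31G(d)//B3LYP-D3(BJ)/def2-SVP in the gas phase, in electronic energy, between the separate, relaxed molecules of the two sides. Next stands a reaction energy of 0.3 kcal/mol at M06-2X/6-311+G(d,p)//B3LYP-D3(BJ)/def2-SVP in the gas phase, in electronic energy, between the separate, relaxed molecules of the two sides. The calculation then has a reaction energy of 0.2 kcal/mol at ωB97M-V/def2-TZVP//B3LYP-D3(BJ)/def2-SVP in the gas phase, in electronic energy, between the separate, relaxed molecules of the two sides. Last comes a reaction energy of 3.7 kcal/mol at ωB97X-D/def2-TZVP//B3LYP-D3(BJ)/def2-SVP in the gas phase, in electronic energy, between the separate, relaxed molecules of the two sides.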